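`COC(=O)[C:2]#[N+:4][S-:7].CO/[CH:8]=[CH:3]/C=O`

Two new bonds have to be made in this step, C2-C8 and S7-C3, and you can read both off the reaction as drawn: `COC(=O)[C:2]#[N+:4][S-:7].CO/[CH:8]=[CH:3]/C=O>>COC(=O)[C:2]1=[N:4][S:7][C@@H:3](C=O)[C@@H:8]1OC`. Nothing has to be broken outright. C8-C3 drops to a single bond, and C2-N4 drops to a double bond.

Let us take the molecules in turn. On the left you have the three atoms C2, N4 and S7 in a row, with a triple bond between C2 and N4, a formal plus charge on N4 and a formal minus charge on S7. C2 carries the ester group. On the right you have a carbon-carbon double bond: C8 carries the methoxy group and C3 carries the aldehyde group.

Now trace the atoms into the product. What do you notice about the new bonds? C2 and S7 are the two ends of the row, and C8 and C3 are the two ends of the double bond, so each new bond joins an end of one molecule to an end of the other. The nitrogen and the sulfur stay attached to each other, so a ring closes. How big is it? Count round the drawn product and you find a five-membered ring. The formal charges are gone there as well.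

As drawn, from left to right, this step is a 1,3-dipolar cycloaddition of a nitrile sulfide to an alkene.

What do you want to find out? How high is the barrier? Where along the path does the transition state lie? And do the two new bonds change together or one after the other? Let us walk the path from the reactant end and see. Energies and bond orders are what you need for that walk, and two conventions go with them. Energies are given in electronic energy at B3LYP-D3(BJ)/def2-SVP in the gas phase, unless something else is named, and a barrier is counted from the complex of the two partners. Bond orders are Wiberg bond orders in the IAO basis.

Where, then, is the transition state? The transition state comes at 33% of the stretch of the path in which the bonds change, and judged by how far the bond changes have come, the transition state is early. How high is that pass? The calculation gives a 14.7 kcal/mol barrier in electronic energy above the complex of the two partners at B3LYP-D3(BJ)/def2-SVP in the gas phase. Beside it stands a 16.6 kcal/mol barrier in electronic energy above the complex of the two partners at ωB97M-V/def2-TZVP//B3LYP-D3(BJ)/def2-SVP in the gas phase.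

Now turn to the two new bonds. Which of them has come further at that saddle point? C2-C8 is further along than S7-C3 at the transition state. And how does each bond fare along the stretch, taken on its own? C2-C8 is half changed at 39% of the stretch of the path in which the bonds change, and S7-C3 is half changed at 54% of that stretch. Does the path break up into stages? The path has a single stage.

Now keep your eye on the two gaps that close the ring, the one between C2 and C8 and the one between S7 and C3. 49% into the stretch of the path in which the bonds change, the electronic energy at B3LYP-D3(BJ)/def2-SVP in the gas phase stands at 10.2 kcal/mol above the complex of the two partners; C2-C8 is 1.81 Å long (bond order 0.66), S7-C3 is 2.67 Å long (0.41).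

Walk on along the path and measure the same two gaps again. 96% into that stretch the energy stands at -14.9 kcal/mol; C2-C8 is 1.54 Å long (bond order 0.94), S7-C3 is 2.10 Å long (0.82). The point at 96% of that stretch is not the path's end: its energy stands 9.1 kcal/mol above the minimum at the product end of the path. In the calculation the step as drawn has a reaction energy of -24.0 kcal/mol in electronic energy between the minima at the two ends of the path at B3LYP-D3(BJ)/def2-SVP in the gas phase. B3LYP-D3(BJ)/def2-SVP puts this step's reaction energy too high: on the same geometries ωB97M-V/def2-TZVP gives -37.4 kcal/mol.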